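Let us begin with what the forecaster could see: the structures, the bonds that change, the level and the medium, and not one number from the calculation. You get the same view, so here is the step as drawn: `[O:3]([c:9]1[cH:8]n([C@H]2C[C@@H]([C@@H](CO)O2)O)c(=O)[nH]c1=O)[CH2:6][CH:2]=[CH2:1]>>[CH2:6]=[CH:2][CH2:1][C@@H:8]1[C:9](C(NC(=O)N1[C@H]1C[C@H](O)[C@H](O1)CO)=O)=[O:3]`. What happens here is a Claisen rearrangement of an allyl aryl ether.

What can you read off the drawing? In the reactant the allyl group stands on O3, and O3 stands on C9 of the ring. C8 is the ring neighbour of C9, and it carries the ring nitrogen that bears the sugar. The bond C1-C8 forms and the bond C6-O3 breaks. In the product C9 is a carbonyl carbon with O3, C8 bears a hydrogen and C1, and C2 and C6 share the double bond, while C1-C2 and C9-C8 have become single bonds.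

Now the forecast. How high should the barrier be? The forecaster reasoned that it should resemble the barrier of a simple allyl vinyl ether. It expected an extra cost for disturbing the conjugation of the ring. The forecaster argued that the ring nitrogen would make C8 nucleophilic and help the new bond, but that premise is mistaken, as this nitrogen pushes π density onto the far carbon, C9. The forecaster judged that the sugar on that nitrogen would hinder the approach at C8. The forecaster concluded that the barrier should lie above that of the vinyl ether and below that of a true benzene-ring ether.

And the transition state? The forecaster pictured a loose, dissociative structure. It reasoned that the weak carbon-oxygen bond would be strongly stretched. The forecaster expected C1-C8 to stay long because the step should be only weakly exothermic for this dearomatising case, though this reasoning runs Hammond's postulate backwards: a less exothermic step tends to have a later transition state with a shorter forming bond.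

Now to the calculation. The origin of energies and coordinates is OrbMol v2, a neural network potential. Here the zero is the reactant-side minimum, in gas-phase electronic energy.

How high is the step? The computation gives a barrier of 30.1 kcal/mol. The blind guess of 33.0 kcal/mol for the barrier turned out 2.9 kcal/mol too high. The step also carries a reaction energy of -5.7 kcal/mol between the path's two minima. The path was traced from a single initial conformer.

Next, what do the bonds look like at the transition state? For this question, the Wiberg bond orders come from GFN2-xTB. For the bond that forms and the bond that breaks, you get C1-C8 with a bond order of 0.33 in the transition structure and C6-O3 with a bond order of 0.38. On the ring side come C9-C8 with a bond order of 1.32 and O3-C9 with a bond order of 1.43. The allyl unit contributes C2-C6 with a bond order of 1.43 and C1-C2 with a bond order of 1.50.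

What about the distances? Take the bond that breaks: you find C6-O3 at 1.45 Å at the start of the path, against a C6-O3 distance of 1.97 Å at the transition state. The forecast of 2.05 Å for C6-O3 turned out 0.08 Å too long. Then take the bond that forms, with a C1-C8 length of 2.18 Å at the saddle point, against a C1-C8 distance of 1.54 Å in the path's last minimum. The blind forecast of 2.30 Å for C1-C8 in the transition structure proved 0.12 Å too long. The potential approximates ωB97M-V/def2-TZVPD. The energy of the saddle point was lowered by three tenths of a kcal/mol, a shift fitted to DFT on similar steps.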